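`O=c1o[cH:3][c:6](C(F)(F)F)[cH:1][cH:8]1.C[C:7]#[C:9]C(F)(F)F>>C[C:7]1=[C:9](C(F)(F)F)[C@@H:8]2C(=O)O[C@H:3]1[C:6](C(F)(F)F)=[CH:1]2`

`C[c:6]1[cH:1][cH:8]c(=O)o[cH:3]1.C[C:7]#[C:9]C(F)(F)F>>C[C:6]1=[CH:1][C@H:8]2C(=O)O[C@@H:3]1[C:7](C)=[C:9]2C(F)(F)F`

The two reactions shown share their class: either one, taken from left to right as drawn, is a Diels-Alder reaction of a 2-pyrone with an alkyne.

Same in both: the alkyne on the left-hand side, with a methyl group on C7 and a trifluoromethyl group on C9, and the layout of the pyrone ring beside it. Going round that ring: the carbonyl carbon, the ring oxygen, C3, C6, C1, C8, and back to the carbonyl carbon. The right-hand side of each reaction is a single bicyclic molecule. Its carbon ring runs C3, C6, C1, C8, C9, C7, and the ester group bridges C3 and C8, with its oxygen on C3 and its carbonyl carbon on C8.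

Bonds, for both reactions alike: C8-C9 forms and C3-C7 forms. C8-C1 drops to a single bond, and C6-C3 drops to a single bond. C1-C6 rises to a double bond. C9-C7, triple on the left-hand side, is a double bond on the right-hand side. No pair of atoms bonded on the left-hand side comes apart.

The one group changed is the one on C6: a trifluoromethyl group in the trifluoromethyl member, a methyl group in the methyl member. On the left-hand side it sits on an atom whose ring bonds change order, right next to C3, where a new bond forms, with C1 between it and C8. On the right-hand side it is still on C6, now a double-bonded ring carbon, next to C3, with C3 between it and C7.

Which member has the lower, that is the more negative, reaction energy is said only for differences above 1.0 kcal/mol; both reaction energies are defined alike: the difference between the separate, relaxed molecules of the two sides, with the left-hand side subtracted; structures are not part of the comparison: reactants and products are those optimised at B3LYP-D3(BJ)/def2-SVP for both levels; neither the kind of energy nor the medium changes: each number is an electronic reaction energy in the gas phase.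

For the reaction energy at M06-2X/def2-TZVP the calculation returns -37.2 kcal/mol for the trifluoromethyl member and -38.3 kcal/mol for the methyl member: a difference of 1.1 kcal/mol, and the methyl member lies lower.

At ωB97M-V/def2-TZVP the trifluoromethyl member shows a reaction energy of -42.6 kcal/mol, the methyl member one of -43.5 kcal/mol; with a difference of 0.9 kcal/mol no lower member is named.

The difference, the methyl member's reaction energy less the trifluoromethyl member's, is itself a reaction energy: that of a formal exchange, the methyl member's reaction run forwards and the trifluoromethyl member's run backwards.

From M06-2X/def2-TZVP to ωB97M-V/def2-TZVP, -5.4 kcal/mol is the shift of the trifluoromethyl member's reaction energy and -5.2 kcal/mol that of the methyl member's: the difference goes from -1.1 kcal/mol to -0.9 kcal/mol, a change of 0.2 kcal/mol.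

In this class, where 533 pairs of 315 reactions are counted, one reaction energy shifts by 4.8 kcal/mol and a pair's difference by 0.5 kcal/mol (median sizes); in eight pairs out of ten the difference changes by 0.8 kcal/mol at most; ranking is possible at M06-2X/def2-TZVP for 421 pairs: at ωB97M-V/def2-TZVP the ranking comes out the same in 389, opposite in none, too close to call in 32; that count includes this pair.

If the pair is a new one of this class, take the difference as it stands at M06-2X/def2-TZVP and use that value at ωB97M-V/def2-TZVP: eight pairs out of ten stay within 0.8 kcal/mol; of the 421 ranked pairs the ranking survives in 389; for a single reaction energy the median shift is 4.8 kcal/mol, two times the difference's 0.5 kcal/mol or more; the counts compare one setting with the other and give no verdict on either level.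

This pair's own difference changes by 0.2 kcal/mol between the two settings, within the rule's 0.8 kcal/mol; at M06-2X/def2-TZVP the lower reaction energy belongs to the methyl member; at ωB97M-V/def2-TZVP the call is too close.

How often such an estimate holds was counted on some computed cases of the class; for further cases it may hold less often.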